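`CC(C)[C@:9]1(C(F)(F)F)[CH2:7][C:6](=O)[O:2]1`

The bonds to be broken are C7-C6 and C9-O2, in the reaction `CC(C)[C@:9]1(C(F)(F)F)[CH2:7][C:6](=O)[O:2]1>>CC(C)[C:9](C(F)(F)F)=[CH2:7].O=[C:6]=[O:2]`. The step drawn here, read from left to right, is a loss of carbon dioxide from a beta-lactone ([2+2] cycloreversion to an alkene).

The reactant `CC(C)[C@:9]1(C(F)(F)F)[CH2:7][C:6](=O)[O:2]1` is a ring of four atoms, closed in the order O2, C6, C7, C9. C6 is the carbonyl carbon: besides O2 and C7 it bears a doubly bonded oxygen outside the ring, an atom that carries no label. C7 is a methylene carbon with two hydrogens. C9 is a stereocentre, bonded to O2 and C7 and bearing an isopropyl group and a trifluoromethyl group. Breaking C7-C6 and C9-O2 cuts the ring into two fragments, with C7 and C9 in one and O2 and C6 in the other. C7-C9 rises to a double bond in the alkene `CC(C)[C:9](C(F)(F)F)=[CH2:7]`, where C7 is a methylene end and C9 is no longer a stereocentre. O2-C6 rises to a double bond in carbon dioxide `O=[C:6]=[O:2]`, where C6 is bonded to O2 and to the unlabelled oxygen.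

Nothing was optimised in a solvent model: the gas-phase geometries are kept, and the energy in such a model is computed on them as they are; a barrier is counted from the reactant at its lowest located minimum; the level is B3LYP-D3(BJ)/def2-SVP throughout, and the kind of energy is electronic. This step's barrier is 39.1 kcal/mol in the gas phase and 37.7 kcal/mol in a conductor-like polarizable continuum model of acetonitrile; the shift with the change of medium is -1.4 kcal/mol. Among the steps counted for the class, 172 in all, the shifts centre on a median of -4.1 kcal/mol, with eight of ten inside -6.8 kcal/mol to -0.6 kcal/mol; this step belongs to those counted and lies within that span. Where a further step of this class comes in, the class's rule gives that step's barrier in the conductor-like model of acetonitrile as the one in the gas phase less 4.1 kcal/mol, the margin being 3.5 kcal/mol, the farthest that the span runs from its median; the margin is on the shift alone, not on how true the continuum model is; the margin of this class is larger than half of its median shift (3.5 kcal/mol against 4.1 kcal/mol): in eight of ten counted steps the barrier shifts the same way, by -6.8 kcal/mol at one end and -0.6 kcal/mol at the other. This step's barrier by the rule is 39.1 kcal/mol less 4.1 kcal/mol, which is 35.0 kcal/mol; the barrier computed in the conductor-like model of acetonitrile is 37.7 kcal/mol, and that leaves 2.7 kcal/mol, inside the margin; without the 4.1 kcal/mol of the rule the gap is 1.4 kcal/mol, the smaller of the two: here the 4.1 kcal/mol takes the estimate further off.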